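Which bonds change in the reaction `C[N:4]=[N+:9]=[N-:5].COC(=O)[C:8](OC(C)=O)=[CH2:7]>>COC(=O)[C@:8]1(OC(C)=O)[N:4](C)[N:9]=[N:5][CH2:7]1`, and what does the calculation make of its barrier?

The azide `C[N:4]=[N+:9]=[N-:5]` carries a methyl group on N4, the nitrogen at one end of its chain of three nitrogens. N9 in the middle bears the formal positive charge. N5 at the other end bears the formal negative charge and has no substituent. In the alkene `[CH2:7]=[C:8](OC(C)=O)C(=O)OC`, C8 carries two groups: a methyl ester, joined through its carbonyl carbon, and an acetoxy group, joined through its oxygen. C7 at the other end of the double bond is a methylene end with two hydrogens and no substituent. The step drawn here, read from left to right, is a 1,3-dipolar cycloaddition of an azide to an alkene.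

At one end of the new connection the N4-C8 bond forms, joining the methylated nitrogen to the carbon with the ester and acetoxy groups. At the other end the N5-C7 bond forms, joining the unsubstituted terminal nitrogen to the methylene carbon. These are the two new bonds, and no bond breaks. N4-N9 drops to a single bond, and C8-C7 drops to a single bond. N9-N5 is drawn double on both sides of the arrow. At the saddle point the reacting atoms form a ring of five atoms, and the methyl ester's carbonyl group is s-trans to the reacting C8-C7 double bond.

The product `COC(=O)[C@@:8]1(OC(C)=O)[CH2:7][N:5]=[N:9][N:4]1C` has a new five-membered ring of N4, N9, N5, C7 and C8, and it has no formal charges. N4 now bears its methyl group, N9 and C8. C8 bears the ester, the acetoxy group, N4 and C7, and it is drawn as a stereocentre of one configuration.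

Barriers from the separated molecules, in electronic energy, in the gas phase, on geometries optimised at B3LYP-D3(BJ)/def2-SVP. From B3LYP/def2-SVP to B3LYP-D3(BJ)/def2-SVP this step's barrier goes from 18.4 kcal/mol to 10.8 kcal/mol: by -7.6 kcal/mol. Eight of ten of the 443 steps of its class computed alike show a move between -9.4 kcal/mol and -6.3 kcal/mol, with a median of -7.8 kcal/mol: this step lies inside that span. For a next step of this class computed alike: add the class's median to the barrier at B3LYP/def2-SVP and allow for 1.6 kcal/mol: so near the sum came to the barrier at B3LYP-D3(BJ)/def2-SVP in eight of ten or more of these steps. Tried on this step: 10.6 kcal/mol expected, 10.8 kcal/mol found at B3LYP-D3(BJ)/def2-SVP: off by 0.2 kcal/mol, inside the allowance.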